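In `CO[c:7]1[cH:4][cH:2]o[cH:6]1` a methoxy group stands on C7, one of the ring carbons of a five-membered furan ring. C6 and C2 are the two carbons next to the ring oxygen; C6 is also the neighbour of the methoxy-bearing C7, while C2 is joined to C4, which carries only hydrogen. The second molecule, `C[N:9]=[O:3]`, has a methyl group on N9 and a double bond from N9 to O3. The whole change is `CO[c:7]1[cH:4][cH:2]o[cH:6]1.C[N:9]=[O:3]>>CO[C:7]1=[CH:4][C@@H:2]2O[C@H:6]1[N:9](C)[O:3]2`. Read from the drawn structures, two bonds form: C6-N9 is a new bond and C2-O3 is a new bond. Inside the furan, C6-C7 drops to a single bond and C4-C2 drops to a single bond, while C7-C4 rises to a double bond. N9-O3 drops to a single bond. The product `CO[C:7]1=[CH:4][C@@H:2]2O[C@H:6]1[N:9](C)[O:3]2` is bicyclic, with the former ring oxygen as a bridge between C2 and C6 and with the methoxy group on the remaining double bond. At the saddle point the reacting atoms form a ring of six atoms, and the approach is exo.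

The saddle point and the minima on both sides were optimised at B3LYP-D3(BJ)/def2-SVP in the gas phase; every other level enters as a single point on those structures. How high is the barrier, and how does the number depend on the level that is named with it? A convention comes before any energy: energies are given in electronic energy at B3LYP-D3(BJ)/def2-SVP in the gas phase, unless something else is named, and a barrier is counted from the separated molecules.

The shifts are taken with the same functional in another basis set at the start, then the two other functionals. For the basis set of the Pople type, the calculation finds that in electronic energy in the gas phase, the change from B3LYP-D3(BJ)/def2-SVP to B3LYP-D3(BJ)/6-31G(d)//B3LYP-D3(BJ)/def2-SVP moves the barrier, counted from the separated molecules, by 0.8 kcal/mol, which counts as about the same. For the Minnesota functional with its triple-zeta basis, in electronic energy in the gas phase, the change from B3LYP-D3(BJ)/def2-SVP to M06-2X/def2-TZVP//B3LYP-D3(BJ)/def2-SVP raises the barrier, counted from the separated molecules, by 7.1 kcal/mol. For the range-separated level, in electronic energy in the gas phase, the change from B3LYP-D3(BJ)/def2-SVP to ωB97X-D/def2-SVP//B3LYP-D3(BJ)/def2-SVP raises the barrier, counted from the separated molecules, by 4.4 kcal/mol.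

With the shifts in hand, the barriers themselves are set side by side in one sentence for this one saddle point: keeping the structures of the saddle point and of the minima on both sides as B3LYP-D3(BJ)/def2-SVP gave them, the barrier in electronic energy above the separated molecules in the gas phase is 12.1 kcal/mol at B3LYP-D3(BJ)/def2-SVP, 11.2 kcal/mol at B3LYP-D3(BJ)/6-31G(d), 19.1 kcal/mol at M06-2X/def2-TZVP and 16.5 kcal/mol at ωB97X-D/def2-SVP.

What do the same levels say about the energy of the bicyclic product against the two separate starting molecules? At the geometry's own level the step has a reaction energy of -9.1 kcal/mol in electronic energy between the separate, relaxed molecules of the two sides at B3LYP-D3(BJ)/def2-SVP in the gas phase. With the other basis set the computed value is a reaction energy of -11.1 kcal/mol in electronic energy between the separate, relaxed molecules of the two sides at B3LYP-D3(BJ)/6-31G(d)//B3LYP-D3(BJ)/def2-SVP in the gas phase. The third level yields a reaction energy of -12.1 kcal/mol in electronic energy between the separate, relaxed molecules of the two sides at M06-2X/def2-TZVP//B3LYP-D3(BJ)/def2-SVP in the gas phase. The fourth level returns a reaction energy of -12.5 kcal/mol in electronic energy between the separate, relaxed molecules of the two sides at ωB97X-D/def2-SVP//B3LYP-D3(BJ)/def2-SVP in the gas phase.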